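Exam question: follow the step `FC(F)[C:3]#[N+:6][S-:2].C[C:1](c1c(F)c(F)c(F)c(F)c1F)=[O:4]>>C[C@:1]1(c2c(F)c(F)c(F)c(F)c2F)[C:3](C(F)F)=[N:6][S:2][O:4]1` from the drawn structures to its barrier and its end point.

How high is the barrier to closing this ring, and which partner gives up electrons on the way?

As drawn, from left to right, this step is a 1,3-dipolar cycloaddition of a nitrile sulfide to a carbonyl group. This way round is one of two ways in which these two partners could add; calculation alone does not settle which way such partners take in an experiment. Partner A is `FC(F)[C:3]#[N+:6][S-:2]`, which bears S2, C3 and N6, and partner B is `C[C:1](=[O:4])c1c(F)c(F)c(F)c(F)c1F`, which bears C1 and O4.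

In partner A, C3 is triply bonded to N6, and N6 carries S2, with a formal plus charge on N6 and a formal minus charge on S2. C3 also bears the difluoromethyl group. In partner B, C1 is doubly bonded to O4 and bears a methyl group and the pentafluorophenyl ring. Two bonds form: C3-C1 and S2-O4. C3-N6 drops to a double bond, and C1-O4 drops to a single bond. The product holds a five-membered ring.

Does an intermediate lie on the way? Along the path the bonds change in one stage. How long are the forming bonds at the saddle point? The optimised structure has a single imaginary frequency of 471i cm-1 and 1.99 Å for C3-C1 and 2.37 Å for S2-O4 at the transition state. The finished ring has C3-C1 at 1.55 Å at the product end of the path and S2-O4 at 1.71 Å.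

How far has each bond come? The charges are IAO charges and the bond orders are of Wiberg's kind, in the IAO basis, at B3LYP-D3(BJ)/def2-SVP. C3-C1 has covered 46% of the way to its product bond order at the transition state, and S2-O4 has covered 36% of the way to its product bond order. In the two multiple bonds, the saddle point has a bond order of 2.00 for C3-N6 and a bond order of 1.47 for C1-O4. Where between the two ends of the path does this point lie? The saddle point is central, and on average the two forming bonds stand at 41% of their change in bond order at the transition state.

Which partner gives electrons? Two frontier pairings are open, and the gap from the HOMO of partner A to the LUMO of partner B at B3LYP-D3(BJ)/def2-SVP, 4.4 eV, is smaller than the gap from the HOMO of partner B to the LUMO of partner A at B3LYP-D3(BJ)/def2-SVP, 6.0 eV. Counted over each molecule, partner A has given up 0.21 e of charge at the transition state, and partner B has taken up 0.21 e of charge at the transition state. Among the atoms, the charges run from 0.02 e on S2 at the reactant end of the path to 0.33 e on S2 at the transition state.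

Now the energies. Unless the sentence names something else, read every energy as electronic energy at ωB97M-V/def2-TZVP on geometries from B3LYP-D3(BJ)/def2-SVP in the gas phase and every barrier as measured from the separated molecules. How high is the climb? The calculation gives a 14.7 kcal/mol barrier above the separated molecules, in electronic energy at ωB97M-V/def2-TZVP//B3LYP-D3(BJ)/def2-SVP in the gas phase.

What does it cost to bend each partner into shape, and what comes back from their contact? Split into these parts, the 22.6 kcal/mol of electronic energy to distort partner A, the 13.5 kcal/mol of electronic energy to distort partner B and the electronic interaction energy of -25.6 kcal/mol between them add up to the barrier of 10.5 kcal/mol in electronic energy above the separated molecules at B3LYP-D3(BJ)/def2-SVP in the gas phase.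

Where does the step end? It ends with a reaction energy of -31.2 kcal/mol between the separate, relaxed molecules of the two sides, in electronic energy at ωB97M-V/def2-TZVP//B3LYP-D3(BJ)/def2-SVP in the gas phase.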